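Which bonds have to be made and broken, named by their atom labels, in `CC(C)[CH2:3][C:6](=[O:4])[N-:1][N+:7](C)(C)C>>CC(C)[CH2:3][N:1]=[C:6]=[O:4].C[N:7](C)C`?

As drawn, from left to right, this step is a Curtius-type rearrangement of an N-acyl aminimide, the carbon group passing from the acyl carbon to nitrogen as the tertiary amine leaves.

One bond forms and two break: C3-N1 forms, C3-C6 breaks and N1-N7 breaks. One bond changes its drawn order as well: C6-N1 rises to a double bond.

What sits at these atoms in the single reactant molecule? N1 bears a formal negative charge and is bonded to C6 and N7. N7 bears a formal positive charge and three methyl groups. C6 is a carbonyl carbon, double-bonded to O4 and joined to C3. C3 is a methylene carbon carrying an isopropyl group. The two formal charges cancel, so the molecule is neutral overall.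

What is new in the products? The isocyanate `CC(C)[CH2:3][N:1]=[C:6]=[O:4]` has N1, C6 and O4 joined by two double bonds, with C3 on a neutral N1. The second product, `C[N:7](C)C`, is trimethylamine, in which N7 is neutral.

Measured from the reactant at its lowest located minimum, the two barriers share one level, B3LYP-D3(BJ)/def2-SVP in the gas phase, which also gave geometries and harmonic frequencies; in this class one molecule passes through the saddle point. A barrier with zero-point energy is the electronic barrier plus the change in the energy that vibrations retain at absolute zero. With zero-point energy the barrier of this step reads 28.6 kcal/mol, in electronic energy 32.5 kcal/mol: they differ by the correction, -3.9 kcal/mol. 33 steps counted for the class: a median correction of -4.0 kcal/mol, four in five between -4.2 kcal/mol and -3.9 kcal/mol; this step's correction lies at the upper end of that range. With 4.0 kcal/mol taken off, the electronic barrier met the barrier with zero-point energy within 0.2 kcal/mol in at least four of five counted steps; the same serves for a further step of the class. Applied here the rule yields 28.5 kcal/mol, the calculation 28.6 kcal/mol; that leaves 0.1 kcal/mol, which is inside the margin.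

How often such an estimate holds was counted on some computed cases of the class; for further cases it may hold less often.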